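In `[H]/N=[CH:3]/[CH:4]=[C:5](/N)O>>N=[C:3]=[CH:4][CH:5](N)O`, C5-H3 has to be made and C3-H3 has to be broken.

The steps of one class all share one pattern of changing bonds between the same elements; in this step a carbon-hydrogen bond forms, a carbon-hydrogen bond breaks, a carbon-carbon single bond becomes a double bond and a carbon-carbon double bond becomes a single bond; the members are steps that start from one molecule, taken from a public data set and computed anew. The class takes in which changing bonds share an atom and leaves out all else in a structure; in size the members go up to 8 non-hydrogen atoms.

What is the reactant? It is an open chain of three carbons, C3, C4 and C5. At one end stands C3, which carries H3 and a double bond to an imine nitrogen, and that nitrogen bears a hydrogen of its own. C4 is the middle carbon and carries one hydrogen. C5 stands at the other end, joined to C4 by a double bond, and carries an amino group and a hydroxy group.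

Which atoms take part in the exchange of H3? H3 is bonded to C3 in the reactant and to C5 in the product, and both of these carbons are joined to C4. At the saddle point C3, C4, C5 and H3 form a ring of four atoms.

What becomes of the carbon chain? C4-C3, drawn single in the reactant, rises to a double bond, and C5-C4 drops to a single bond.

What is new in the product? C3 now bears two double bonds, one to C4 and one to the nitrogen, and has lost its hydrogen. C5 now bears four single bonds, to C4, the former H3, the amino group and the hydroxy group.

In this class one molecule passes through the saddle point; level, geometries and harmonic frequencies: B3LYP-D3(BJ)/def2-SVP, gas phase; both barriers count from the minimum at the reactant end of the path. Vibrations keep half a quantum each even at absolute zero: the zero-point energy; its change on the way to the saddle point goes into the barrier. This step's barrier is 69.1 kcal/mol in electronic energy and 64.9 kcal/mol with zero-point energy: a correction of -4.2 kcal/mol. The class is counted over 194 steps: their median correction is -4.1 kcal/mol, and four in five of them fall between -4.6 kcal/mol and -3.4 kcal/mol; the step told here lies inside that range. For a further step of the class: its electronic barrier less 4.1 kcal/mol, margin 0.7 kcal/mol: enough in at least four of five counted steps. On this step the rule predicts 65.0 kcal/mol, the calculation finds 64.9 kcal/mol, 0.1 kcal/mol away, inside the margin.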